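`C[CH:1]([OH:5])[C:8](C)(O)[NH:4]O`

C1 carries a methyl group, a hydrogen and the hydroxyl group of O5. Its neighbour C8 carries a methyl group, a second hydroxyl group and a hydroxylamino group bound through N4. The step is written `C[CH:1]([OH:5])[C:8](C)(O)[NH:4]O>>C[CH:1]([NH:4]O)[C:8](C)(O)[OH:5]`. Read from the drawing, O5 moves from C1 to C8 and N4 moves from C8 to C1. C1-O5 and C8-N4 break; C1-N4 and C8-O5 form. The reacting atoms make up a ring of four atoms at the transition state.

From these structures one would expect a double shift across the bond between the two carbons, with both heteroatoms bridging them at once. The forecaster reasoned that such an exchange would be costly, with nothing gained electronically and with poor overlap in the bridging geometry. The forecaster thought that the loosening of C8-N4 would be eased by the second oxygen on C8. The forecaster expected C8-O5 to form only once the oxygen had largely departed from C1, so C1-O5 should change earlier than C8-O5. The two migrations were thought to be asymmetric. The forecaster pictured a path in two stages, and the nitrogen transfer should be essentially done while the oxygen transfer would still be completing. The forecaster assumed reactant and product to be close in energy, so the transition state should sit roughly midway.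

The level is B3LYP-D3(BJ)/def2-SVP in the gas phase and the energies are given in electronic energy, unless something else is named; a barrier is counted from the minimum at the reactant end of the path. For the changing bonds, bond orders are Wiberg bond orders in the IAO basis and charges are IAO charges.

Where does the transition state lie on the path? The transition state lies at 48% of the stretch of the path in which the bonds change. Around the ring of C1, N4, C8 and O5, at 48% of the stretch of the path in which the bonds change the electronic energy at B3LYP-D3(BJ)/def2-SVP in the gas phase is 92.7 kcal/mol above the minimum at the reactant end of the path, with C1-N4 at 2.18 Å (bond order 0.34), C8-O5 at 2.10 Å (0.24), C1-O5 at 1.98 Å (0.35), C8-N4 at 2.19 Å (0.23). Computed for this saddle point is a barrier in electronic energy above the minimum at the reactant end of the path at ωB97M-V/def2-TZVP//B3LYP-D3(BJ)/def2-SVP in the gas phase that comes to 98.7 kcal/mol. The path itself has a barrier in electronic energy above the minimum at the reactant end of the path at B3LYP-D3(BJ)/def2-SVP in the gas phase that comes to 92.7 kcal/mol. The blind forecast of 65.0 kcal/mol for the barrier in electronic energy above the minimum at the reactant end of the path at B3LYP-D3(BJ)/def2-SVP in the gas phase came out 27.7 kcal/mol too low. On the balance of bond change at this saddle point, the blind forecast that the transition state would be central holds: the four forming and breaking bonds have made 49% of their change in bond order at the transition state, on average: by that measure (under 40% early, over 60% late) it is central; where it lies on the way, in per cent of the stretch, is another measure.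

Do the four bonds change together or one after the other? The blind forecast that C1-O5 would change before C8-O5 along the path holds: along the path C8-O5 lags behind C1-O5. For N4, C8-N4 reaches half of its change at 32% of the stretch of the path in which the bonds change and C1-N4 reaches half of its change at 57% of that stretch. For O5, C1-O5 reaches half of its change at 41% of that stretch and C8-O5 reaches half of its change at 64% of that stretch. The blind forecast that the path would run in two stages does not hold: along the path the bonds change in one stage.

C1-N4 and C8-O5 are the bonds to look at next: at 97% of the stretch of the path in which the bonds change the electronic energy at B3LYP-D3(BJ)/def2-SVP in the gas phase is 24.5 kcal/mol above the minimum at the reactant end of the path, with C1-N4 at 1.63 Å (bond order 0.92), C8-O5 at 1.66 Å (0.81), C1-O5 at 2.33 Å (0.02), C8-N4 at 2.40 Å (0.01). The point at 97% of that stretch is not the path's end: its energy stands 28.6 kcal/mol above the minimum at the product end of the path. The calculation gives a reaction energy of -4.1 kcal/mol in electronic energy between the minima at the two ends of the path at B3LYP-D3(BJ)/def2-SVP in the gas phase. At this level the product lies somewhat below the reactant, where the forecaster had assumed the two to be close in energy.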